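`Fc1ccc([C@H:1]2[CH:2]=[CH:7][S:3]2)cc1>>Fc1ccc(/[CH:1]=[CH:2]/[CH:7]=[S:3])cc1`

`CC(C)[C@H:1]1[CH:2]=[CH:7][S:3]1>>CC(C)/[CH:1]=[CH:2]/[CH:7]=[S:3]`

One class holds both reactions shown: taken from left to right as drawn, either one is a four-electron ring opening of a 2H-thiete.

One group separates the two drawings: the 4-fluorophenyl member has a 4-fluorophenyl group where the isopropyl member has an isopropyl group. On the left-hand side of each reaction stands a four-membered ring of C1, C2, C7 and S3, with C1 bonded to S3 and to C2, a double bond between C2 and C7, and a single bond between C7 and S3. On the right-hand side stands an open chain of these four atoms, in the order C1, C2, C7, S3, with S3 at its end. The bond changes are the same for both reactions. S3-C1 breaks, and the ring is gone. C2-C1 rises to a double bond, S3-C7 rises to a double bond, and C7-C2 drops to a single bond. The new C2-C1 double bond is drawn trans. The changed group sits on C1 on each side, directly on an atom whose bonds change: on the left-hand side this is the ring carbon bonded to S3, and on the right-hand side the end carbon of the chain. In the 4-fluorophenyl member a ring carbon of the group is bonded to C1, with the fluorine para to it. In the isopropyl member the carbon bearing the two methyl groups is bonded to C1.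

Gas phase and electronic energy are common to the four reaction energies; one definition serves both members: right-hand side less left-hand side, taken between the reactant and the product, each at its lowest located minimum; at neither level is a structure relaxed again: reactants and products stand as optimised at B3LYP-D3(BJ)/def2-SVP; lower means more negative or less positive, and a lower member is named only where the two differ by more than 1.0 kcal/mol.

The 4-fluorophenyl member has a reaction energy of -9.1 kcal/mol at M06-2X/def2-TZVP, the isopropyl member one of -5.5 kcal/mol; the difference comes to 3.6 kcal/mol, and the lower value belongs to the 4-fluorophenyl member.

At ωB97M-V/def2-TZVP the 4-fluorophenyl member shows a reaction energy of -7.1 kcal/mol, the isopropyl member one of -4.4 kcal/mol: a difference of 2.7 kcal/mol, and the 4-fluorophenyl member lies lower.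

The difference, the isopropyl member's reaction energy less the 4-fluorophenyl member's, is itself a reaction energy: that of a formal exchange, the isopropyl member's reaction run forwards and the 4-fluorophenyl member's run backwards.

The step from M06-2X/def2-TZVP to ωB97M-V/def2-TZVP changes the reaction energy of the 4-fluorophenyl member by +2.0 kcal/mol and that of the isopropyl member by +1.1 kcal/mol; with its sign, the difference is +3.6 kcal/mol before and +2.7 kcal/mol after the change, 0.9 kcal/mol apart.

Within the class (120 counted pairs from 97 reactions), by size, reaction energies shift by 1.4 kcal/mol in the median and differences change by 0.4 kcal/mol; eight in ten differences change by no more than 0.7 kcal/mol; for the 87 pairs that can be ranked at M06-2X/def2-TZVP, the ranking at ωB97M-V/def2-TZVP is the same in 84, reversed in none and too close to call in 3; the pairs counted for the class include this pair.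

In the case of one more pair from this class, estimate the difference at ωB97M-V/def2-TZVP by the one at M06-2X/def2-TZVP; eight times out of ten the two lie within 0.7 kcal/mol; the lower member stays the lower in 84 of 87 pairs that can be ranked; for a single reaction energy the median shift is 1.4 kcal/mol: at least twice a difference's 0.4 kcal/mol; what is measured is the change of level, not the error of either level.

For this pair the rule is off by 0.9 kcal/mol, a miss outside the 0.7 kcal/mol that covers eight pairs in ten; at M06-2X/def2-TZVP as at ωB97M-V/def2-TZVP, the lower reaction energy belongs to the 4-fluorophenyl member.

How often such an estimate holds was counted on some computed cases of the class; for further cases it may hold less often.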